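I start with `C[N:8](N)[C:4](=O)[N:9]=[C:2](N)N` and read what sits where. N8 carries a methyl group and an amino group. N8 is bonded to C4, and C4 is a carbonyl carbon. On the other side of C4 stands N9. N9 is doubly bonded to C2, and C2 bears two amino groups.

Now the other end, `C[N:8](N)[C:2](N)(N)[N:9]=[C:4]=O`. Here N8 sits on C2, with its methyl and amino groups still attached. C2 keeps both amino groups and holds four single bonds. N9 still links C2 and C4. C4 has only two neighbours left, N9 and the oxygen, each by a double bond.

I list the changes. N8-C2 forms. N8-C4 breaks. C2-N9 drops to a single bond. C4-N9 rises to a double bond. Four bonds change, and nothing beyond them. I commit to that.

Which atoms take part? N8, C4, N9 and C2. N8 leaves C4 and arrives at C2, with N9 as the bridge between the two carbons. At the saddle point these reacting atoms form a ring of four atoms.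

Now I need energies, and I need a convention for them. Here it is: the level is B3LYP-D3(BJ)/def2-SVP in the gas phase and the energies are given in electronic energy, unless something else is named; a barrier is counted from the minimum at the reactant end of the path.

How high is the climb for this shift of N8? The calculation gives a barrier of 31.0 kcal/mol in electronic energy above the minimum at the reactant end of the path at B3LYP-D3(BJ)/def2-SVP in the gas phase. Where does the path end? For that the calculation gives a reaction energy of 10.6 kcal/mol in electronic energy between the minima at the two ends of the path at B3LYP-D3(BJ)/def2-SVP in the gas phase.

These numbers belong to one level. How far do they move when the level changes while the optimised structures stay as they are? In which direction does each level move them?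

I take the nearest name, the same level stripped of its dispersion term. There the calculation gives a barrier of 32.2 kcal/mol in electronic energy above the minimum at the reactant end of the path at B3LYP/def2-SVP//B3LYP-D3(BJ)/def2-SVP in the gas phase. The end of the path comes out as a reaction energy of 11.4 kcal/mol in electronic energy between the minima at the two ends of the path at B3LYP/def2-SVP//B3LYP-D3(BJ)/def2-SVP in the gas phase. As for the term itself, at B3LYP-D3(BJ)/def2-SVP, in electronic energy, the D3(BJ) dispersion term lowers the barrier, counted from the minimum at the reactant end of the path, by 1.2 kcal/mol.

Next comes the level that differs in both parts of its name. For the climb the calculation gives a barrier of 29.6 kcal/mol in electronic energy above the minimum at the reactant end of the path at ωB97M-V/def2-TZVP//B3LYP-D3(BJ)/def2-SVP in the gas phase. For the end of the path it gives a reaction energy of 9.3 kcal/mol in electronic energy between the minima at the two ends of the path at ωB97M-V/def2-TZVP//B3LYP-D3(BJ)/def2-SVP in the gas phase. Set against the geometry's own level, going from B3LYP-D3(BJ)/def2-SVP to ωB97M-V/def2-TZVP//B3LYP-D3(BJ)/def2-SVP, in electronic energy in the gas phase, lowers the barrier, counted from the minimum at the reactant end of the path, by 1.5 kcal/mol.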